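`C[Si](C)(C)[N:3]=[N+:9]=[N-:6].C[C:7](C#N)=[CH2:4]`

Which bonds change when trimethylsilyl azide adds across the alkene of methacrylonitrile, and what barrier belongs to that step?

A trimethylsilyl group sits on N3, one end of the azide chain of `C[Si](C)(C)[N:3]=[N+:9]=[N-:6]`. N9 is the central nitrogen, with a formal positive charge, and N6 is the other end, with a formal negative charge and no substituent. In `C[C:7](C#N)=[CH2:4]` the alkene carbon C7 carries a methyl group and a cyano group, and its partner C4 is a methylene end with two hydrogens. Drawn in full, the step is `C[Si](C)(C)[N:3]=[N+:9]=[N-:6].C[C:7](C#N)=[CH2:4]>>C[Si](C)(C)[N:3]1[N:9]=[N:6][C@@:7](C)(C#N)[CH2:4]1`. The step drawn here, read from left to right, is a 1,3-dipolar cycloaddition of an azide to an alkene.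

The azide contributes its three nitrogens in a row, N3, N9 and N6, drawn with a double bond on each side of N9. The alkene contributes C4 and C7, joined by a double bond. Two bonds form: N3-C4 joins the silyl-bearing nitrogen to the methylene end, and N6-C7 joins the unsubstituted nitrogen to the carbon with the methyl and cyano groups. C4-C7 drops to a single bond, and N3-N9 drops to a single bond. At the saddle point the reacting atoms form a ring of five atoms.

The product `C[Si](C)(C)[N:3]1[N:9]=[N:6][C@@:7](C)(C#N)[CH2:4]1` holds a new ring of five atoms as drawn, and every atom of both reactants stays in it. N3 now bears the trimethylsilyl group, N9 and C4. A double bond joins N9 and N6, and neither carries a formal charge. C7 is now a stereocentre with its methyl group, its cyano group, C4 and N6.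

Barriers from the separated molecules, in electronic energy, in the gas phase, on geometries optimised at B3LYP-D3(BJ)/def2-SVP. At B3LYP/def2-SVP this step's barrier is 23.7 kcal/mol, at B3LYP-D3(BJ)/def2-SVP 16.5 kcal/mol: a move by -7.2 kcal/mol. Its class, 443 steps computed alike, has a median of -7.8 kcal/mol for that change, with eight of ten from -9.4 kcal/mol to -6.3 kcal/mol: this step lies inside that span. The barrier at B3LYP/def2-SVP with the class's median added came within 1.6 kcal/mol of the barrier at B3LYP-D3(BJ)/def2-SVP in eight of ten or more of these steps: allow for as much on a next step of the class. Held against this step: the sum, 15.9 kcal/mol, lies 0.6 kcal/mol from the barrier at B3LYP-D3(BJ)/def2-SVP, 16.5 kcal/mol: inside the allowance.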